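`CO[C:3](=[CH2:7])[CH-:5][N+:2](C1CC1)=[CH2:4]`

C4-C7 is the one new bond in `CO[C:3](=[CH2:7])[CH-:5][N+:2](C1CC1)=[CH2:4]>>CO[C:3]1=[CH:5][N:2](C2CC2)[CH2:4][CH2:7]1`. As drawn, no bond breaks. C5-C3 rises to a double bond. N2-C4 drops to a single bond, and C3-C7 drops to a single bond. As drawn, from left to right, this step is a 1,5-electrocyclisation of a C-vinyl azomethine ylide.

Reading the atoms: the chain runs C4, N2, C5, C3, C7, and C4 and C7 are its two methylene ends. The reactant has a formal plus on N2 and a formal minus on C5, and the product carries no formal charge. C3 holds the methoxy group and N2 holds the cyclopropyl group on both sides of the arrow. The product contains a five-membered ring.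

Open questions for my later self: how high is the saddle point on the way to C4-C7? From which point is that height counted? How far does the number move with another level on the same geometries, or with a continuum around the molecule?

Convention for everything below: unless the sentence names something else, read every energy as electronic energy at ωB97M-V/def2-TZVP on geometries from B3LYP-D3(BJ)/def2-SVP in the gas phase and every barrier as measured from the reactant at its lowest located minimum. For this ring closure, the calculation finds a 10.1 kcal/mol barrier at ωB97M-V/def2-TZVP//B3LYP-D3(BJ)/def2-SVP in the gas phase, in electronic energy, above the reactant at its lowest located minimum.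

Now the starting point of the count. The minimum at the reactant end of the path is a starting point of its own. The same saddle point carries an 8.6 kcal/mol barrier at ωB97M-V/def2-TZVP//B3LYP-D3(BJ)/def2-SVP in the gas phase, in electronic energy, above the minimum at the reactant end of the path.

Next, the level of theory. One set of structures, the saddle point and the minima on both sides as optimised at B3LYP-D3(BJ)/def2-SVP, gives a barrier in electronic energy above the reactant at its lowest located minimum in the gas phase of 12.2 kcal/mol at B3LYP-D3(BJ)/def2-SVP, 11.1 kcal/mol at B3LYP-D3(BJ)/6-31G(d), 11.0 kcal/mol at ωB97X-D/6-311+G(d,p) and 10.1 kcal/mol at ωB97M-V/def2-TZVP. Each of these can also be read as a shift against the level of the geometries. Set against B3LYP-D3(BJ)/def2-SVP, B3LYP-D3(BJ)/6-31G(d)//B3LYP-D3(BJ)/def2-SVP lowers the barrier, counted from the reactant at its lowest located minimum, by 1.1 kcal/mol; both barriers are in electronic energy in the gas phase. Same comparison for the next level: set against B3LYP-D3(BJ)/def2-SVP, ωB97X-D/6-311+G(d,p)//B3LYP-D3(BJ)/def2-SVP lowers the barrier, counted from the reactant at its lowest located minimum, by 1.2 kcal/mol; both barriers are in electronic energy in the gas phase.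

Start with the two models of the one solvent. The barrier, counted from the reactant at its lowest located minimum, falls by 1.1 kcal/mol on the way from the gas phase into a conductor-like polarizable continuum model of acetonitrile, at B3LYP-D3(BJ)/def2-SVP, in electronic energy. With the second model, the barrier, counted from the reactant at its lowest located minimum, falls by 1.4 kcal/mol on the way from the gas phase into the SMD (solvation model based on density) continuum model of acetonitrile, at B3LYP-D3(BJ)/def2-SVP, in electronic energy. Then the same two kinds of model for the other solvent. The barrier, counted from the reactant at its lowest located minimum, moves by 0.5 kcal/mol on the way from the gas phase into a conductor-like polarizable continuum model of toluene, at B3LYP-D3(BJ)/def2-SVP, in electronic energy: the two values count as about the same. With its second model, the barrier, counted from the reactant at its lowest located minimum, moves by 0.8 kcal/mol on the way from the gas phase into the SMD (solvation model based on density) continuum model of toluene, at B3LYP-D3(BJ)/def2-SVP, in electronic energy: the two values count as about the same.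

That leaves the end of the path, the ring itself. The closure has a reaction energy of -40.3 kcal/mol at B3LYP-D3(BJ)/def2-SVP in the gas phase, in electronic energy, between the minima at the two ends of the path. The step shows a reaction energy of -46.9 kcal/mol at ωB97M-V/def2-TZVP//B3LYP-D3(BJ)/def2-SVP in the gas phase, in electronic energy, between the minima at the two ends of the path.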